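Which groups stand on the atoms that react? The reactant is `C[SiH:7](C)[CH2:8][C:3](c1ccncc1)=[O:4]`. Its silicon, Si7, bears two methyl groups and one hydrogen, and its fourth bond goes to C8. C8 is a methylene carbon with two hydrogens, and it links Si7 to the carbonyl carbon C3. C3 carries a double bond to O4 and, as its third substituent, a pyridine ring joined through the ring carbon opposite the nitrogen. The molecule is neutral, and no atom carries a formal charge.

Where does the silicon end up? The product is `C[SiH:7](C)[O:4][C:3](c1ccncc1)=[CH2:8]`. The step drawn here, read from left to right, is a 1,3-shift of a silyl group from carbon to oxygen.

Which bonds change? Si7-O4 is the new bond, and Si7-C8 breaks. C8-C3 rises to a double bond, and C3-O4 drops to a single bond. In the reactant the four atoms form an open chain in the order Si7, C8, C3, O4, and the new bond joins the two ends of that chain.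

What is new in the product? Si7 keeps its two methyl groups and its hydrogen and now bears O4 in place of C8. O4 links Si7 to C3, and C8 is the methylene end of a carbon-carbon double bond. The carbonyl group is gone, and the product is a silyl enol ether.

What stays as it was? The two hydrogens on C8 stay on C8, and the pyridine ring stays on C3 with its six ring atoms unchanged.

Counted from the reactant at its lowest located minimum: electronic energies, gas phase, geometries from B3LYP-D3(BJ)/def2-SVP throughout. 32.9 kcal/mol at B3LYP/def2-SVP, 33.8 kcal/mol at B3LYP-D3(BJ)/def2-SVP: this step's barrier moves by +0.9 kcal/mol between the two. Eight of ten of the 83 steps of its class computed alike show a move between +0.1 kcal/mol and +1.7 kcal/mol, with a median of +1.0 kcal/mol: this step lies inside that span. In eight of ten or more of these steps the class's median, added to the barrier at B3LYP/def2-SVP, gave the barrier at B3LYP-D3(BJ)/def2-SVP to within 0.9 kcal/mol: on a next step of the class computed alike allow for that much. This step's own sum, 33.9 kcal/mol, misses its barrier at B3LYP-D3(BJ)/def2-SVP by 0.1 kcal/mol: within the allowance; without the median added the miss is 0.9 kcal/mol; this step is itself among the 83 steps counted.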